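Look at the groups on the reacting carbons in `C[C:2]([CH:8]=[C:5]=O)=[C:6](C)C>>C[C:2]12[C:5](=O)[CH:8]1[C:6]2(C)C`: one methyl group on C2, two methyl groups on C6, one hydrogen on C8, and on C5 the oxygen of a ketene. In this step, as in every member of its class, two carbon-carbon bonds form and two carbon-carbon double bonds become single bonds; the members are steps that start from one molecule, all from a public data set and recomputed here. The sorting looks at the changing bonds and at which of them share an atom, at nothing beyond in the molecule; the members hold up to 9 non-hydrogen atoms. What is the reactant, then? You have an open chain of four carbons, C6, C2, C8 and C5, and it holds two carbon-carbon double bonds: C2-C6 is an alkene bond with four carbon substituents, and C8-C5 is the carbon-carbon bond of the ketene, whose C5 also carries a double bond to oxygen. A single bond, C2-C8, links these two units. Which new bonds do you have to draw? C2-C5 forms, joining the alkene carbon with the methyl group to the ketene carbon that bears oxygen. C6-C8 forms, joining the alkene carbon with two methyl groups to the ketene carbon that bears hydrogen. In the same step, C2-C6 drops to a single bond, and C8-C5 drops to a single bond. What do you get? A bicyclic ketone: two three-membered rings, C2, C5, C8 and C2, C6, C8, share the edge C2-C8. C5 is now a ketone carbon, C2 and C6 each bear four carbons, and C8 bears three carbons and its hydrogen. Barriers from the minimum at the reactant end of the path, in electronic energy, in the gas phase, on geometries optimised at B3LYP-D3(BJ)/def2-SVP. 59.0 kcal/mol at B3LYP-D3(BJ)/def2-SVP, 58.7 kcal/mol at ωB97M-V/def2-TZVP: this step's barrier moves by -0.3 kcal/mol between the two. Eight of ten of the 53 steps of its class computed alike show a move between -5.1 kcal/mol and +2.6 kcal/mol, with a median of +0.1 kcal/mol: this step lies inside that span. A small median move, +0.1 kcal/mol: the allowance is what to mind; for a next step computed alike expect the barrier at ωB97M-V/def2-TZVP within 5.2 kcal/mol of its barrier at B3LYP-D3(BJ)/def2-SVP plus the class's median: it held in eight of ten or more of these steps. Taken as it is, this step's barrier at B3LYP-D3(BJ)/def2-SVP misses the one at ωB97M-V/def2-TZVP by 0.3 kcal/mol; adding the median gives 59.1 kcal/mol and leaves 0.4 kcal/mol: within the allowance; on this step the median added makes the miss larger, not smaller. The 53 steps counted include this step.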